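In `COC(=O)[N:6]=[N+:3]=[N-:9].CCCC[C:8]#[CH:1]>>CCCC[c:8]1[n:9][n:3][n:6](C(=O)OC)[cH:1]1` the bonds to be made are N6-C1 and N9-C8, and none is drawn as broken. The step drawn here, read from left to right, is a 1,3-dipolar cycloaddition of an azide to an alkyne. The azide `COC(=O)[N:6]=[N+:3]=[N-:9]` is a chain of three nitrogens, N6, N3 and N9, with a formal positive charge on the central N3 and a formal negative charge on the end atom N9. N6, the other end of the chain, carries a methoxycarbonyl group through its carbonyl carbon. The alkyne `CCCC[C:8]#[CH:1]` has its triple bond between C1 and C8: C1 is the terminal carbon and bears one hydrogen, while C8 bears an unbranched butyl chain. The nitrogen with the methoxycarbonyl group joins the hydrogen-bearing carbon, and the end nitrogen joins the carbon with the chain. N3-N9, a double bond in the azide, and C1-C8, a triple bond in the alkyne, become bonds of the ring in the product `CCCC[c:8]1[n:9][n:3][n:6](C(=O)OC)[cH:1]1`. That ring has five atoms: N6, N3, N9, C8 and C1. Barriers are heights above the separated molecules; the structures are the gas-phase ones throughout, and a solvent model is laid on them in single-point calculations; barriers are told in electronic energy, at B3LYP-D3(BJ)/def2-SVP. This step's barrier is 14.1 kcal/mol in the gas phase and 15.3 kcal/mol in a conductor-like polarizable continuum model of toluene: the change of medium shifts the barrier by +1.2 kcal/mol. With 486 steps of this class counted, the barrier shifts by a median of +1.1 kcal/mol, in eight of ten steps by +0.6 kcal/mol to +1.7 kcal/mol; this step, itself counted, lies within that span. Where a further step of this class comes in, add 1.1 kcal/mol to its barrier in the gas phase to estimate the one in the conductor-like model of toluene; the margin on that is 0.6 kcal/mol, the span's greatest distance from the median; the margin takes up the spread of the shift: how near a continuum model comes to a real solvent is another matter; with 0.6 kcal/mol of margin on 1.1 kcal/mol, eight cases of ten share the sign of the shift, while its size runs from +0.6 kcal/mol to +1.7 kcal/mol. Carried out on this step, the rule gives 14.1 kcal/mol plus 1.1 kcal/mol, that is 15.2 kcal/mol; in the conductor-like model of toluene the calculation finds 15.3 kcal/mol; the gap, 0.1 kcal/mol, lies inside the margin; had nothing been added, 1.2 kcal/mol would lie between the two.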